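Look at the groups around the reacting atoms in `CC(C)/[CH:7]=[S+:5]/[O-:1].C[C:3](C(F)(F)F)=[CH2:4]>>CC(C)[C@@H:7]1[S:5][O:1][CH2:4][C@@:3]1(C)C(F)(F)F`. C7 carries an isopropyl group and one hydrogen and is double-bonded to S5, which carries O1. C3 holds a methyl group and a trifluoromethyl group, and its partner C4 is a bare methylene end.

The step drawn here, read from left to right, is a 1,3-dipolar cycloaddition of a sulfine (a thiocarbonyl oxide) to an alkene.

Two new bonds form, C7-C3 and O1-C4, while C7-S5 and C3-C4 each drop to a single bond. The product is a five-membered ring with sulfur and oxygen side by side.

The forecaster reasoned that a weak carbon-sulfur pi bond and an ordinary carbon-carbon pi bond would be given up for a strong carbon-carbon sigma bond and a carbon-oxygen sigma bond. The step should therefore release energy. The forecaster judged that the sulfur-oxygen single bond of the ring and the new quaternary center at C3 would trim that gain. A bond to the fully substituted C3 should also cost energy on the way up, and that cost would push the barrier up.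

Now for the height of the step. Throughout, barriers are counted from the separated molecules; unless something else is named they are given in electronic energy, in the gas phase, at ωB97M-V/def2-TZVP//B3LYP-D3(BJ)/def2-SVP. The calculation puts the climb at a 20.8 kcal/mol barrier in electronic energy above the separated molecules at ωB97M-V/def2-TZVP//B3LYP-D3(BJ)/def2-SVP in the gas phase.

The blind forecast of 20.0 kcal/mol for the barrier in electronic energy above the separated molecules at ωB97M-V/def2-TZVP//B3LYP-D3(BJ)/def2-SVP in the gas phase was 0.8 kcal/mol too low, which counts as a hit.

Corrections come next, starting with a 22.2 kcal/mol barrier in electronic energy with zero-point energy above the separated molecules at ωB97M-V/def2-TZVP//B3LYP-D3(BJ)/def2-SVP in the gas phase. Then there is a 21.6 kcal/mol barrier in enthalpy above the separated molecules at ωB97M-V/def2-TZVP//B3LYP-D3(BJ)/def2-SVP in the gas phase. The step to thermal corrections on the full scale brings a 35.9 kcal/mol barrier in free energy (harmonic, 1 atm) above the separated molecules at ωB97M-V/def2-TZVP//B3LYP-D3(BJ)/def2-SVP in the gas phase. A different handling of the vibrations brings a 36.5 kcal/mol barrier in free energy (low modes after Grimme, 1 atm) above the separated molecules at ωB97M-V/def2-TZVP//B3LYP-D3(BJ)/def2-SVP in the gas phase.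

The standard state names the reference concentration at which every molecule is counted, either a fixed gas pressure or a fixed molarity, the latter being the usual choice for dissolved species. Switching that reference gives a 34.0 kcal/mol barrier in free energy (harmonic, 1 M) above the separated molecules at ωB97M-V/def2-TZVP//B3LYP-D3(BJ)/def2-SVP in the gas phase. Last in this line comes a 34.6 kcal/mol barrier in free energy (low modes after Grimme, 1 M) above the separated molecules at ωB97M-V/def2-TZVP//B3LYP-D3(BJ)/def2-SVP in the gas phase.

So far every number has started from the two molecules apart. A second starting point gives a 25.1 kcal/mol barrier in electronic energy above the complex of the two partners at ωB97M-V/def2-TZVP//B3LYP-D3(BJ)/def2-SVP in the gas phase. From that same start the corrected figure is a 27.8 kcal/mol barrier in free energy (low modes after Grimme, 1 M) above the complex of the two partners at ωB97M-V/def2-TZVP//B3LYP-D3(BJ)/def2-SVP in the gas phase.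

Counted from the complex of the two partners the barrier in electronic energy at B3LYP-D3(BJ)/def2-SVP in the gas phase is 7.8 kcal/mol higher than counted from the separated molecules. Keep basis-set superposition in mind: with a double-zeta basis, partners that sit close use each other's basis functions, so the complex and the saddle point both come out a few kcal/mol too low relative to the separated molecules.

The step ends with a reaction energy of -32.3 kcal/mol in electronic energy between the separate, relaxed molecules of the two sides at ωB97M-V/def2-TZVP//B3LYP-D3(BJ)/def2-SVP in the gas phase.

The blind forecast of -24.0 kcal/mol for the reaction energy in electronic energy between the separate, relaxed molecules of the two sides at ωB97M-V/def2-TZVP//B3LYP-D3(BJ)/def2-SVP in the gas phase was 8.3 kcal/mol too high.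

The path itself shows a reaction energy of -27.2 kcal/mol in electronic energy between the minima at the two ends of the path at ωB97M-V/def2-TZVP//B3LYP-D3(BJ)/def2-SVP in the gas phase.

The geometry method shows a reaction energy of -32.3 kcal/mol in electronic energy between the minima at the two ends of the path at B3LYP-D3(BJ)/def2-SVP in the gas phase.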